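Look first at what sits on the reacting atoms. In `CC(C)[C:5]#[N+:2][O-:7]` the carbon C5 carries an isopropyl group and is joined through N2 to the oxygen O7, which bears the formal negative charge. In `C/[CH:1]=[CH:6]/Cl` C1 carries a methyl group and C6 a chlorine, on opposite sides of the double bond. What has to happen? C5-C1 forms and O7-C6 forms, and the reacting atoms make a ring of five atoms at the transition state. The result is `CC(C)[C:5]1=[N:2][O:7][C@@H:6](Cl)[C@@H:1]1C`.

How high would you place the barrier from the drawing alone? The forecaster reasoned that the isopropyl group on the dipole carbon should push the barrier up a bit. It thought that an alkene with a substituent on each carbon would react less readily than a terminal one. To the forecaster the chlorine would help only weakly, so it expected a barrier in the middle of the usual range. For the reaction energy, the forecaster argued that trading pi bonds for two sigma bonds should release much energy, and it expected the neighbouring groups on the ring to take a little of that back.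

Now we need a convention: barriers are counted from the separated molecules; unless something else is named they are given in electronic energy, in the gas phase, at ωB97M-V/def2-TZVP//B3LYP-D3(BJ)/def2-SVP. For this saddle point the calculation finds a barrier of 15.2 kcal/mol in electronic energy above the separated molecules at ωB97M-V/def2-TZVP//B3LYP-D3(BJ)/def2-SVP in the gas phase. On that height, the blind forecast of 15.0 kcal/mol for the barrier in electronic energy above the separated molecules at ωB97M-V/def2-TZVP//B3LYP-D3(BJ)/def2-SVP in the gas phase came out 0.2 kcal/mol too low, which counts as a hit. The blind forecast of -42.0 kcal/mol for the reaction energy in electronic energy between the separate, relaxed molecules of the two sides at ωB97M-V/def2-TZVP//B3LYP-D3(BJ)/def2-SVP in the gas phase came out 9.6 kcal/mol too high.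

Is that the only number you can call the barrier? There are others, all for the same saddle point. Zero-point energy is the vibrational energy that a molecule keeps even in its lowest state. Adding it, going from electronic energy to electronic energy with zero-point energy at B3LYP-D3(BJ)/def2-SVP in the gas phase moves the barrier, counted from the separated molecules, by 0.8 kcal/mol, which counts as about the same. One kind further, going from electronic energy to enthalpy at B3LYP-D3(BJ)/def2-SVP in the gas phase moves the barrier, counted from the separated molecules, by 0.3 kcal/mol, which counts as about the same. Then comes the free energy: going from electronic energy to free energy (harmonic, 1 atm) at B3LYP-D3(BJ)/def2-SVP in the gas phase raises the barrier, counted from the separated molecules, by 13.3 kcal/mol. What do you get with the low modes treated after Grimme and the other standard state? You arrive at a barrier of 27.3 kcal/mol in free energy (low modes after Grimme, 1 M) above the separated molecules at ωB97M-V/def2-TZVP//B3LYP-D3(BJ)/def2-SVP in the gas phase.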